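What barrier and what transition state does the step `c1cc([C@H:7]2O[CH2:5][CH:3]=[CH:4]2)ccn1>>c1cc(-[c:7]2o[cH:5][cH:3][cH:4]2)ccn1.[H][H]` have?

The forecaster saw only the structures, the bonds that change, the level and the medium; it saw no number of the calculation. As drawn, from left to right, this step is a loss of dihydrogen from a five-membered ring (a 1,4-elimination across the ring).

The reactant holds a five-membered ring with one oxygen. C7 and C5 are the two ring carbons bonded to that oxygen. C7 carries H7 and a pyridine ring, C5 carries H5 and one further hydrogen, and C3 and C4 share the ring's double bond. Reading across the arrow, H7-C7 and C5-H5 break and H7-H5 forms. C7-C4 rises to a double bond, C3-C5 rises to a double bond, and C4-C3 drops to a single bond. The products are dihydrogen and a furan ring that still bears the pyridine ring on C7.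

The forecaster pictured H7 and H5 having to come into bonding distance while both carbon-hydrogen bonds stretched. It reasoned that the barrier would come from two strong carbon-hydrogen bonds breaking at once while the new hydrogen-hydrogen bond was only partly made. It expected some compensation from the furan ring taking shape and from the new carbon-carbon double bond conjugating with the pyridine ring on C7. The forecaster thought the furan ring would give only limited stabilization at the transition state. It also reasoned that the pyridine ring should delocalize the character building on C7 as H7 leaves, and that this should lower the barrier slightly. The forecaster concluded with one figure for the barrier. It expected the breaking bonds to be clearly stretched at the transition state, with the hydrogen-hydrogen distance already close to bonding. It concluded that bond breaking and bond making would be similarly advanced, so that the transition state would be central.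

The answer begins with the energy, and one convention applies to it: unless something else is named, an energy here is an electronic energy at ωB97M-V/def2-TZVP on geometries from B3LYP-D3(BJ)/def2-SVP in the gas phase, and a barrier is counted from the reactant at its lowest located minimum. The calculation gives the step a barrier in electronic energy above the reactant at its lowest located minimum at ωB97M-V/def2-TZVP//B3LYP-D3(BJ)/def2-SVP in the gas phase that comes to 52.1 kcal/mol. The blind forecast of 55.0 kcal/mol for the barrier in electronic energy above the reactant at its lowest located minimum at ωB97M-V/def2-TZVP//B3LYP-D3(BJ)/def2-SVP in the gas phase lies 2.9 kcal/mol over the calculated value. Between the two sides of the arrow stands a 10.8 kcal/mol reaction energy in electronic energy between the separate, relaxed molecules of the two sides at ωB97M-V/def2-TZVP//B3LYP-D3(BJ)/def2-SVP in the gas phase. On the course of the step, the path has a single stage.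

Next comes the geometry of the saddle point, beginning with the two hydrogens. The departing pair ends as a molecule with H7-H5 at 0.76 Å at the product end of the path, and the saddle point has H7-H5 at 1.07 Å at the transition state. For this distance, the forecast of 1.05 Å for H7-H5 is 0.02 Å shorter than the calculated value and counts as a hit. The bond at the pyridine-bearing carbon opens the path with H7-C7 at 1.11 Å at the reactant end of the path and stands at H7-C7 at 1.51 Å at the transition state. The forecast of 1.50 Å for H7-C7 is 0.01 Å shorter than the calculated value and counts as a hit. On the other side of the ring oxygen, the optimised structures have C5-H5 at 1.11 Å at the reactant end of the path and C5-H5 at 1.46 Å at the transition state. H7-C7 at the transition state, 1.51 Å, is longer than C5-H5, 1.46 Å.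

The electrons are the last part of the answer. Charges are IAO charges and bond orders are Wiberg bond orders in the IAO basis, at B3LYP-D3(BJ)/def2-SVP. On H7 the path opens with a charge of 0.13 e on H7 at the reactant end of the path and reaches a charge of 0.00 e on H7 at the transition state. On H5 it opens with a charge of 0.13 e on H5 at the reactant end of the path and reaches a charge of 0.02 e on H5 at the transition state. The three bonds that form or break show an H7-H5 bond order of 0.40, an H7-C7 bond order of 0.45 and a C5-H5 bond order of 0.49. The bond order of H7-C7 at the transition state, 0.45, and that of C5-H5, 0.49, are about the same. Inside the ring, the saddle point has a C7-C4 bond order of 1.20 at the transition state, a C3-C5 bond order of 1.22 and a C4-C3 bond order of 1.66. H7-H5 has covered 40% of the way to its product bond order; H7-C7 has covered 51% of the way to its product bond order; C5-H5 has covered 47% of the way to its product bond order. H7-C7 and C5-H5 are about equally far along at the transition state. The three forming and breaking bonds have made 46% of their change in bond order on average at the transition state, with a synchronicity of 0.94 at the transition state. The blind forecast that the transition state would be central holds: the saddle point is central.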